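The forecaster could see the two structures, the bonds that change, the level and the medium, and it could see no number of the calculation. The reaction as drawn is `F[C:1]([CH:9]=[CH2:7])=[CH2:5].C[C:2](C=O)=[CH2:3]>>C[C@@:2]1(C=O)[CH2:7][CH:9]=[C:1](F)[CH2:5][CH2:3]1`. The step drawn here, read from left to right, is a Diels-Alder reaction. Partner A is `[CH2:7]=[CH:9][C:1](=[CH2:5])F`, which bears C1, C5, C7 and C9, and partner B is `[CH2:3]=[C:2](C)C=O`, which bears C2 and C3.

What can be read off the drawing? In partner A, C1 carries the fluorine and stands between C5 and C9, and C9 is joined to C7. In partner B, C2 carries a methyl group and a formyl group, and its double bond runs to C3. Two bonds form, C7-C2 and C5-C3, and a six-membered ring closes in the product. C9-C1 rises to a double bond, while C7-C9, C1-C5 and C2-C3 each drop to a single bond. C2 ends up with four carbon neighbours.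

What should the transition state look like? The forecaster reasoned that the formyl group would pull electron density out of C2-C3 and make C3 the electrophilic end. It reasoned that C5 should therefore reach toward C3 and that C5-C3 should be the shorter forming bond at the transition state. The forecaster argued that C2 would carry both substituents and a smaller share of the electron deficiency, and that C7-C2 should stay clearly longer. It expected both forming bonds to be still long and both reactants to be only slightly distorted, so it expected the transition state to lie early on the path.

How high should the climb be? The forecaster judged that the lack of a catalyst and the modest activation of the partners would set the height of the barrier. It argued that the methyl group on C2 would raise it further, since that group should hinder approach at C2 and weaken the electron deficiency of partner B.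

How far apart do the reacting carbons stand at the saddle point? The saddle point carries a single imaginary frequency of 457i cm-1, and the path runs in one stage. Its geometry has C5-C3 measuring 2.03 Å at the transition state. The forecast of 2.10 Å for C5-C3 turned out 0.07 Å too long, which counts as a hit. For the other new bond the optimised structure has C7-C2 measuring 2.66 Å. The forecast of 2.45 Å for C7-C2 turned out 0.21 Å too short. The ring of the product closes with C5-C3 measuring 1.54 Å at the product end of the path and C7-C2 measuring 1.56 Å.

What of the bonding at that point? By bond order is meant the Wiberg bond order in the IAO basis, by charge the IAO charge, at B3LYP-D3(BJ)/def2-SVP. The forming bonds show a C5-C3 bond order of 0.48 at the transition state and a C7-C2 bond order of 0.20. Within partner A the computed values are a C9-C1 bond order of 1.29, a C7-C9 bond order of 1.62 and a C1-C5 bond order of 1.40. Partner B contributes a C2-C3 bond order of 1.40. C5-C3 stands at 48% of its change in bond order, and C7-C2 stands at 21% of its change in bond order. The two forming bonds have made 34% of their change in bond order on average. The blind forecast that the transition state would be early holds: this is an early transition state.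

Which pair of frontier orbitals stands closer? The gap from the HOMO of partner B to the LUMO of partner A at B3LYP-D3(BJ)/def2-SVP, 5.8 eV, is larger than the gap from the HOMO of partner A to the LUMO of partner B at B3LYP-D3(BJ)/def2-SVP, 4.8 eV.

What does the step cost? Unless something else is named, an energy here is an electronic energy at ωB97M-V/def2-TZVP on geometries from B3LYP-D3(BJ)/def2-SVP in the gas phase and a barrier is counted from the separated molecules. Across the whole step the calculation reaches a -43.8 kcal/mol reaction energy in electronic energy between the separate, relaxed molecules of the two sides at ωB97M-V/def2-TZVP//B3LYP-D3(BJ)/def2-SVP in the gas phase. Next comes the barrier, taken apart into the distortion of the partners and their interaction. The 16.8 kcal/mol of electronic energy to distort partner A, the 13.6 kcal/mol of electronic energy to distort partner B and the electronic interaction energy of -16.9 kcal/mol between them add up to the barrier of 13.5 kcal/mol in electronic energy above the separated molecules at B3LYP-D3(BJ)/def2-SVP in the gas phase. The barrier in electronic energy above the separated molecules in the gas phase, always with the saddle point and the minima on both sides as optimised at B3LYP-D3(BJ)/def2-SVP, comes to 13.5 kcal/mol at B3LYP-D3(BJ)/def2-SVP, 21.6 kcal/mol at B3LYP/6-31G(d), 12.6 kcal/mol at B3LYP-D3(BJ)/6-31G(d), 20.3 kcal/mol at ωB97X-D/def2-TZVP and 21.1 kcal/mol at ωB97M-V/def2-TZVP. The blind forecast of 23.0 kcal/mol for the barrier in electronic energy above the separated molecules at ωB97M-V/def2-TZVP//B3LYP-D3(BJ)/def2-SVP in the gas phase turned out 1.9 kcal/mol too high, which counts as a hit.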